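The forecaster in this case could see the structures, the bonds that change, the level, the medium and what was asked; it could see no number from the calculation. This discussion is confined to that one forecast and to the single step it concerns. The reaction as drawn is `O=c1o[cH:5][cH:7][cH:3][cH:6]1.CC(=O)/[CH:4]=[CH:9]/N(C)C>>CC(=O)[C@@H:4]1[C@H:6]2C(=O)O[C@H:5]([CH:7]=[CH:3]2)[C@H:9]1N(C)C`. As drawn, from left to right, this step is a Diels-Alder reaction of a 2-pyrone with an alkene. Partner A is `O=c1[cH:6][cH:3][cH:7][cH:5]o1`, which bears C3, C5, C6 and C7, and partner B is `CC(=O)/[CH:4]=[CH:9]/N(C)C`, which bears C4 and C9.

The drawn structures supply the starting point. Partner A is a six-membered ring with one ring oxygen and a carbonyl group on the carbon next to that oxygen. In this ring C5 is bonded to the ring oxygen and C6 to the carbonyl carbon, while C7 and C3 link C5 to C6 along the other side. Partner B is an open chain whose double bond C4-C9 carries an acetyl group on C4 and a dimethylamino group on C9. Two bonds form, C6-C4 and C5-C9. In the drawn product C3-C7 rises to a double bond, and C4-C9, C6-C3 and C7-C5 each drop to a single bond. C5 and C6 remain linked through the ring oxygen and the carbonyl carbon.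

The forecaster reasoned that the dimethylamino group would push electron density through the double bond onto C4. It reasoned that the acetyl group would draw electron density away from that double bond. The forecaster concluded that C4 would be the nucleophilic carbon and that C9 would carry the positive charge in the polarized form. It reasoned, mistakenly, that C6 would be the electron-poor end of the ring and that C5 would be comparatively electron-rich; in this pyrone the polarity is the reverse, with C5 the electron-poor end. On that premise the forecaster expected C6 to pair with C4 and expected that bond to be well advanced at the transition state. It also expected C5-C9 to trail far behind. On the energy, the forecaster thought that the donor on partner B should bring the barrier down. It reasoned that partner A would have to give up part of its ring stabilization and that partner B would spend part of its conjugation with the carbonyl group. From these opposing effects the forecaster inferred a figure for the barrier above the complex of the two partners. The forecaster concluded that one advanced bond and one barely begun would place the transition state as a whole near the middle of the path.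

The geometry comes first. The optimised saddle point has C6-C4 measuring 2.08 Å at the transition state. The forecast of 2.10 Å for C6-C4 is 0.02 Å longer than the calculated value and counts as a hit. The other forming bond appears with C5-C9 measuring 2.11 Å. The forecast of 2.70 Å for C5-C9 is 0.59 Å longer than the calculated value. The path closes with C6-C4 measuring 1.57 Å at the product end of the path and C5-C9 measuring 1.56 Å.

Lengths alone leave open how far along the path the saddle point stands, and bond orders address that question. Charges are IAO charges and bond orders are Wiberg bond orders in the IAO basis, at B3LYP-D3(BJ)/def2-SVP. The saddle point carries a C6-C4 bond order of 0.48 at the transition state and a C5-C9 bond order of 0.44. C6-C4 has covered 51% of the way to its product bond order, and C5-C9 has covered 47% of the way to its product bond order. On average the two forming bonds stand at 49% of their change in bond order. The blind forecast that the transition state would be central holds: this is a central transition state.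

The relation between the two forming bonds can be stated directly. At the transition state, C6-C4 and C5-C9 are about equally far along, with a synchronicity of 0.96 at the transition state. Along the path C6-C4 and C5-C9 change together, and the path runs in one stage. Within the ring, the saddle-point structure has a C3-C7 bond order of 1.55 at the transition state, a C6-C3 bond order of 1.26 and a C7-C5 bond order of 1.30. The former double bond of partner B stands at a C4-C9 bond order of 1.22.

The frontier orbitals of the separate partners come next. Partner B has the HOMO of partner B at -5.7 eV at B3LYP-D3(BJ)/def2-SVP, and partner A has the LUMO of partner A at -1.9 eV at B3LYP-D3(BJ)/def2-SVP. In the opposite pairing, partner A has the HOMO of partner A at -6.7 eV at B3LYP-D3(BJ)/def2-SVP, and partner B has the LUMO of partner B at -0.5 eV at B3LYP-D3(BJ)/def2-SVP. The gap from the HOMO of partner B to the LUMO of partner A at B3LYP-D3(BJ)/def2-SVP, 3.8 eV, is smaller than the gap from the HOMO of partner A to the LUMO of partner B at B3LYP-D3(BJ)/def2-SVP, 6.2 eV. As for the charge passing between the two molecules, partner B has given up 0.11 e of charge at the transition state, and partner A has taken up 0.11 e of charge at the transition state.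

The energies remain to be discussed. The level is M06-2X/def2-TZVP//B3LYP-D3(BJ)/def2-SVP in the gas phase and the energies are given in electronic energy, unless something else is named; a barrier is counted from the complex of the two partners. The price of deforming each molecule to its saddle-point shape is the first item. The electronic distortion energy of partner A at B3LYP-D3(BJ)/def2-SVP in the gas phase, 33.2 kcal/mol, is larger than that of partner B, 20.2 kcal/mol. Set against this is an electronic interaction energy of -31.8 kcal/mol between the two distorted partners at the transition state at B3LYP-D3(BJ)/def2-SVP in the gas phase. Over the whole step the calculation arrives at a reaction energy of -1.9 kcal/mol in electronic energy between the minima at the two ends of the path at M06-2X/def2-TZVP//B3LYP-D3(BJ)/def2-SVP in the gas phase. A second starting point yields a barrier of 21.5 kcal/mol in electronic energy above the separated molecules at B3LYP-D3(BJ)/def2-SVP in the gas phase. What the step must cross from its own starting complex is a barrier of 35.2 kcal/mol in electronic energy above the complex of the two partners at M06-2X/def2-TZVP//B3LYP-D3(BJ)/def2-SVP in the gas phase. The blind forecast of 20.0 kcal/mol for the barrier in electronic energy above the complex of the two partners at M06-2X/def2-TZVP//B3LYP-D3(BJ)/def2-SVP in the gas phase lies 15.2 kcal/mol under the calculated value.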